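`CC(=O)[CH:8]=[N+:3]=[N-:7].FC(F)[C:5]#[CH:9]>>CC(=O)[C@H:8]1[N:3]=[N:7][C:5](C(F)F)=[CH:9]1`

`COC(=O)[CH:8]=[N+:3]=[N-:7].FC(F)[C:5]#[CH:9]>>COC(=O)[C@@H:8]1[N:3]=[N:7][C:5](C(F)F)=[CH:9]1`

As drawn, from left to right, either reaction is a 1,3-dipolar cycloaddition of a diazo compound to an alkyne.

The alkyne is the same in both reactions: C5 carries a difluoromethyl group and the terminal carbon C9 carries one hydrogen. The diazo unit is the same too: C8 carries one hydrogen and is joined to N3, and N3 is joined to the terminal nitrogen N7. The acetyl member has an acetyl group on C8, and the methoxycarbonyl member has a methoxycarbonyl group, a methyl ester, on C8. That group is the one change, and it sits directly on C8, an atom that gains a bond. Its carbonyl carbon is bonded to C8 in both members; that carbon carries a methyl group in the acetyl member and a methoxy group in the methoxycarbonyl member.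

In both reactions two bonds form, C8-C9 and N7-C5. C8-N3 drops to a single bond, and C9-C5 goes from a triple bond to a double bond. Both nitrogens stay in the molecule. Each product is a ring of five atoms, C8, N3, N7, C5 and C9, with double bonds N3-N7 and C5-C9. The difluoromethyl group stands on C5. C8 is now a ring carbon with one hydrogen, and it carries the acetyl group in one product and the methoxycarbonyl group in the other.

The barriers are given in electronic energy, in the gas phase; one set of geometries, from B3LYP-D3(BJ)/def2-SVP, serves both levels; the zero of both barriers is the separated molecules; two barriers that lie 1.0 kcal/mol or less apart count as too close to call.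

At M06-2X/def2-TZVP, the acetyl member has a barrier of 16.7 kcal/mol and the methoxycarbonyl member one of 17.8 kcal/mol: the two lie 1.1 kcal/mol apart, and the acetyl member has the lower barrier.

The barriers at ωB97M-V/def2-TZVP are 15.1 kcal/mol for the acetyl member and 16.1 kcal/mol for the methoxycarbonyl member, a gap of 1.0 kcal/mol: too close to call.

Going from M06-2X/def2-TZVP to ωB97M-V/def2-TZVP, the barrier of the acetyl member moves by -1.6 kcal/mol, that of the methoxycarbonyl member by -1.7 kcal/mol; the methoxycarbonyl member's barrier less the acetyl member's makes a gap of +1.1 kcal/mol before the change and of +1.0 kcal/mol after, a move of 0.1 kcal/mol.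

Across 329 counted pairs of 315 reactions in this class, 1.7 kcal/mol is the median size of a barrier's move and 0.2 kcal/mol that of a gap's; eight of ten gaps move by 0.5 kcal/mol or less; 252 of the pairs have a gap that is called at M06-2X/def2-TZVP: at ωB97M-V/def2-TZVP the order is kept in 239 of these, turned round in none and too close to call in 13; the count takes in this pair too.

If a further pair of this class is in question, the gap at M06-2X/def2-TZVP stands for the gap at ωB97M-V/def2-TZVP, give or take 0.5 kcal/mol in eight cases of ten; a barrier by itself moves by 1.7 kcal/mol in the median, at least twice as far as a gap (0.2 kcal/mol); how true either level is lies outside these numbers.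

The gap of this pair moves by 0.1 kcal/mol, which lies within the 0.5 kcal/mol that covers eight cases of ten; the acetyl member has the lower barrier at M06-2X/def2-TZVP; at ωB97M-V/def2-TZVP the two are too close to call.

How often such an estimate holds was counted on some computed cases of the class; for further cases it may hold less often.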